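`C[C:1](=[O:9])[O:6][CH2:8][CH2:4]OC(=O)C(F)(F)F`

A: Start with the ring of six reacting atoms: C1, O9, H4, C4, C8 and O6. In `C[C:1](=[O:9])[O:6][CH2:8][CH2:4]OC(=O)C(F)(F)F` the acetate carbonyl oxygen O9 reaches round to H4 on C4, the carbon that bears the trifluoroacetate group.
B: And the bonds?
A: H4-O9 forms, H4-C4 breaks and C8-O6 breaks. C4-C8 rises to a double bond. O6-C1 rises to a double bond, while C1-O9 drops to a single bond. What leaves is acetic acid, `CC(=O)O`, beside the vinyl ester `C=COC(=O)C(F)(F)F`.
B: One saddle point, then. How high is it, and which of the possible numbers do you mean by the barrier?
A: A convention comes before any number: energies are given in electronic energy at ωB97M-V/def2-TZVP//B3LYP-D3(BJ)/def2-SVP in the gas phase, unless something else is named, and a barrier is counted from the reactant at its lowest located minimum.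
B: Agreed. The bare value?
A: For the climb to the ring the calculation gives a barrier of 54.9 kcal/mol in electronic energy above the reactant at its lowest located minimum at ωB97M-V/def2-TZVP//B3LYP-D3(BJ)/def2-SVP in the gas phase.
B: What does zero-point energy do to it?
A: On the vibrations of the optimised structures, going from electronic energy to electronic energy with zero-point energy at B3LYP-D3(BJ)/def2-SVP in the gas phase lowers the barrier, counted from the reactant at its lowest located minimum, by 4.8 kcal/mol. With that correction the result is a barrier of 50.2 kcal/mol in electronic energy with zero-point energy above the reactant at its lowest located minimum at ωB97M-V/def2-TZVP//B3LYP-D3(BJ)/def2-SVP in the gas phase.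
B: Next the thermal terms.
A: The enthalpy version is a barrier of 50.2 kcal/mol in enthalpy above the reactant at its lowest located minimum at ωB97M-V/def2-TZVP//B3LYP-D3(BJ)/def2-SVP in the gas phase. With the harmonic entropy included one has a barrier of 50.2 kcal/mol in free energy (harmonic, 1 atm) above the reactant at its lowest located minimum at ωB97M-V/def2-TZVP//B3LYP-D3(BJ)/def2-SVP in the gas phase.
B: The ester chain has soft vibrations. How are they treated?
A: After Grimme, each vibration's entropy is placed between that of a harmonic oscillator and that of a free rotor, nearer the rotor the softer the vibration, while zero-point energy and enthalpy remain harmonic.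
B: How does the barrier come out in that treatment?
A: It comes out as a barrier of 50.2 kcal/mol in free energy (low modes after Grimme, 1 atm) above the reactant at its lowest located minimum at ωB97M-V/def2-TZVP//B3LYP-D3(BJ)/def2-SVP in the gas phase.
B: Now keep the geometries and change the level. What does each one give?
A: Side by side, keeping the structures of the saddle point and of the minima on both sides as B3LYP-D3(BJ)/def2-SVP gave them, the barrier in electronic energy above the reactant at its lowest located minimum in the gas phase is 51.3 kcal/mol at B3LYP-D3(BJ)/def2-SVP, 54.9 kcal/mol at B3LYP/6-31G(d), 54.6 kcal/mol at B3LYP-D3(BJ)/6-31G(d), 55.4 kcal/mol at ωB97X-D/def2-TZVP and 54.9 kcal/mol at ωB97M-V/def2-TZVP.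
B: And against the geometry's own level?
A: For the first alternative, set against B3LYP-D3(BJ)/def2-SVP, B3LYP/6-31G(d)//B3LYP-D3(BJ)/def2-SVP raises the barrier, counted from the reactant at its lowest located minimum, by 3.6 kcal/mol, both in electronic energy in the gas phase. With the dispersion term kept, set against B3LYP-D3(BJ)/def2-SVP, B3LYP-D3(BJ)/6-31G(d)//B3LYP-D3(BJ)/def2-SVP raises the barrier, counted from the reactant at its lowest located minimum, by 3.3 kcal/mol, both in electronic energy in the gas phase. For the range-separated one, set against B3LYP-D3(BJ)/def2-SVP, ωB97X-D/def2-TZVP//B3LYP-D3(BJ)/def2-SVP raises the barrier, counted from the reactant at its lowest located minimum, by 4.1 kcal/mol, both in electronic energy in the gas phase.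
B: One item is still open, the standard state. What is the value with the soft modes treated and the other standard state?
A: There the computed value is a barrier of 50.2 kcal/mol in free energy (low modes after Grimme, 1 M) above the reactant at its lowest located minimum at ωB97M-V/def2-TZVP//B3LYP-D3(BJ)/def2-SVP in the gas phase.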